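Which bonds are new and which are gone in the step `CC[CH:7](CC)[C:8](=O)[N:3]=[N+:1]=[N-:4]>>CC[CH:7](CC)[N:3]=[C:8]=O.[N:1]#[N:4]`, and how far is its reaction energy corrected between two kinds of energy?

The carbonyl carbon C8 bears the azide chain through N3, and next to C8 stands C7, the branching carbon of an alkyl group, with one hydrogen and two ethyl groups on it. The chain runs from N3 through N1 to N4, with a formal positive charge on N1 and a formal negative charge on N4.

As drawn, from left to right, this step is a Curtius rearrangement.

The left side is one molecule, the acyl azide `CC[CH:7](CC)[C:8](=O)[N:3]=[N+:1]=[N-:4]`. The right side is two molecules, the isocyanate `CC[CH:7](CC)[N:3]=[C:8]=O` and dinitrogen `[N:1]#[N:4]`. One new bond stands on the product side: C7-N3 forms, so the alkyl group is attached to nitrogen. Two bonds are gone. C7-C8 breaks, which parts that group from the carbonyl carbon. The double bond N3-N1 breaks, so N1 and N4 stand apart as a molecule of their own. C8-N3, drawn single in the acyl azide, rises to a double bond in the isocyanate. N1-N4, drawn double in the acyl azide, is a triple bond in dinitrogen, where neither atom carries a formal charge.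

Throughout this class one molecule becomes two; energies, geometries and harmonic frequencies alike come from B3LYP-D3(BJ)/def2-SVP, gas phase; both reaction energies are taken between the separate, relaxed molecules of the two sides, the reactant side's energy being taken off the product side's; 298.15 K, every species an ideal gas at 1 atm. In electronic energy the reaction energy is -45.4 kcal/mol, in free energy -57.8 kcal/mol: this step's correction comes to -12.4 kcal/mol. By itself the entropy term is -10.8 kcal/mol: each of the two products has translation and rotation of its own, where the one reactant had a single share; beside the entropy term stands -1.6 kcal/mol of zero-point energy and thermal enthalpy. Over all 8,144 computed steps in which one molecule becomes two, whatever their class, none larger than 24 non-hydrogen atoms, the correction has a median of -15.1 kcal/mol, and four in five lie between -17.1 kcal/mol and -13.3 kcal/mol; where no class is known, take 15.1 kcal/mol off the electronic reaction energy and keep a margin of 2.0 kcal/mol. That margin comes from the steps counted, most of which lose a small molecule, and does not hold for every class: many steps that split a molecule take off about 18 kcal/mol. In this class by itself 224 steps are counted: a median correction of -12.7 kcal/mol, with four in five from -13.3 kcal/mol to -12.0 kcal/mol; this step lies inside that range. The finer rule puts the reaction energy in free energy of a further step of the class at its electronic reaction energy less 12.7 kcal/mol, margin 0.7 kcal/mol, that range's farthest reach from its median; a margin here is on the correction alone, not on the reaction energy's own accuracy. Worked on this step, the rule by the count of molecules gives -60.5 kcal/mol; computed: -57.8 kcal/mol; 2.7 kcal/mol apart, outside the count's margin of 2.0 kcal/mol. Worked with the class's median, -45.4 kcal/mol less 12.7 kcal/mol comes to -58.1 kcal/mol, 0.3 kcal/mol from the computed -57.8 kcal/mol, inside the class's margin of 0.7 kcal/mol; of the two the class's rule lands nearer. B3LYP-D3(BJ)/def2-SVP puts this step's electronic reaction energy too high: on the same geometries ωB97M-V/def2-TZVP gives -54.0 kcal/mol.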